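Look at the board, everyone, and read this reaction with me: `C[C@@H:9]1[CH:2]=[C:8](c2ccccn2)[CH2:4][S:5]1(=O)=O>>C/[CH:9]=[CH:2]/[C:8](c1ccccn1)=[CH2:4].O=[S:5]=O`. On seeing these structures, the forecaster thought that the two carbon-sulfur bonds would break in one concerted step, with sulfur dioxide leaving the ring and a diene staying behind.

As drawn, from left to right, this step is a cheletropic loss of sulfur dioxide from a 3-sulfolene to a diene.

Before we go on, make sure you can read the drawing yourself. You see a five-membered ring in the reactant. Sulfur S5 carries two oxygens and is bonded to C9 and to C4. C9 bears the methyl group, C8 bears the pyridyl group, and C2 and C8 share the ring double bond. What has to change? C9-S5 breaks and C4-S5 breaks. C9-C2 rises to a double bond, C8-C4 rises to a double bond, and C2-C8 drops to a single bond. You now have everything the forecaster had, so let us follow its reasoning.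

What did the substituents suggest? The forecaster reasoned that the methyl group on C9 should weaken C9-S5 slightly. It expected that bond to be the longer one at the transition state, with C4-S5 going to an unsubstituted methylene. Both bonds should be substantially stretched at that point. And the pyridyl group? The forecaster argued that conjugation with the developing diene should ease the barrier. It judged that the methyl and pyridyl groups together should shave some kilocalories off the barrier of the unsubstituted ring. What would the transition state look like? The forecaster pictured it as central, with the diene partly formed and the carbon-sulfur bonds partly broken.

Now let us turn to the calculation, and start with the energies. You need the ground rules for those: barriers are counted from the reactant at its lowest located minimum; unless something else is named they are given in enthalpy, in the gas phase, at PBE0-D3(BJ)/def2-SVP//B3LYP-D3(BJ)/def2-SVP. For the whole change from the ring to the two separate molecules, the calculation gives a 21.5 kcal/mol reaction energy in enthalpy between the separate, relaxed molecules of the two sides at PBE0-D3(BJ)/def2-SVP//B3LYP-D3(BJ)/def2-SVP in the gas phase. And the climb itself? The saddle point stands at a barrier of 25.2 kcal/mol in enthalpy above the reactant at its lowest located minimum at PBE0-D3(BJ)/def2-SVP//B3LYP-D3(BJ)/def2-SVP in the gas phase. The blind forecast of 30.0 kcal/mol for the barrier in enthalpy above the reactant at its lowest located minimum at PBE0-D3(BJ)/def2-SVP//B3LYP-D3(BJ)/def2-SVP in the gas phase was 4.8 kcal/mol too high.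

How does the path get there? The path runs in two stages through a single transition state, with no minimum between them. That transition state has a single imaginary frequency of 225i cm-1. Which motion does this mode carry? C9-S5 makes up 44% of the stretching of the two breaking bonds in the imaginary mode, and C4-S5 makes up 56% of the stretching of the two breaking bonds in the imaginary mode.

Now take the two bonds one at a time, beginning at the methyl-bearing carbon. The path opens with C9-S5 at 1.86 Å at the reactant end of the path and reaches C9-S5 at 2.50 Å at the transition state. For this bond, the forecast of 2.45 Å for C9-S5 was 0.05 Å too short, which counts as a hit. Now cross the ring to the methylene end. There the path opens with C4-S5 at 1.84 Å at the reactant end of the path and reaches C4-S5 at 2.12 Å at the transition state. The forecast of 2.30 Å for C4-S5 was 0.18 Å too long.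

Lengths are one measure, and you will want a second. One definition comes before it: by bond order is meant the Wiberg bond order in the IAO basis, by charge the IAO charge, at B3LYP-D3(BJ)/def2-SVP. What happens to the charges? The path shows 1.90 e on S5 at the reactant end of the path and 1.51 e on S5 at the transition state. At the carbon bearing the methyl group, the calculation has -0.28 e on C9 at the reactant end of the path and -0.12 e on C9 at the transition state. The methylene end has -0.45 e on C4 at the reactant end of the path and -0.37 e on C4 at the transition state.

Next, look along the carbon backbone. The saddle point has a C9-C2 bond order of 1.43, a C8-C4 bond order of 1.27 and a C2-C8 bond order of 1.42. And the two bonds to sulfur? The bond order of C9-S5 at the transition state, 0.25, is smaller than that of C4-S5, 0.46. How far has each of them come? C9-S5 has made 66% of its change in bond order at the transition state, and C4-S5 has made 41% of its change in bond order. At the transition state, C9-S5 is further along than C4-S5. The structure has a synchronicity of 0.77 at the transition state. The two breaking bonds have made 53% of their change in bond order on average at the transition state. On the position of the saddle point along the path, the blind forecast that the transition state would be central holds: the saddle point is central.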